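The ring of atoms in which the bonds change at the saddle point of `Clc1ccc([CH:7]=[N+:3]=[N-:4])cc1.FC(F)(F)[C:2]#[CH:9]>>FC(F)(F)[C:2]1=[CH:9][N:4]=[N:3][C@H:7]1c1ccc(Cl)cc1` has five members: C7, N3, N4, C9 and C2. Three of them come from the diazo compound `[N-:4]=[N+:3]=[CH:7]c1ccc(Cl)cc1`, where the chain C7, N3, N4 is drawn with a formal positive charge on N3 and a formal negative charge on N4. The other two come from the alkyne `[CH:9]#[C:2]C(F)(F)F`, whose triple bond joins C2 and C9. As drawn, from left to right, this step is a 1,3-dipolar cycloaddition of a diazo compound to an alkyne.

Two bonds form, each joining one end of the chain to one end of the triple bond. C7-C2 is the new bond from the diazo carbon to the alkyne carbon that bears the trifluoromethyl group. N4-C9 is the new bond from the outer nitrogen to the alkyne carbon that bears hydrogen. C7-N3, drawn as a double bond in the diazo compound, drops to a single bond. C2-C9, the triple bond of the alkyne, is drawn as a double bond in `FC(F)(F)C1=CN=N[C@H]1c1ccc(Cl)cc1`. Every atom of the two molecules stays in the product, which is drawn with no formal charges.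

The reacting atoms carry different groups. C7 bears one hydrogen and a para-chlorophenyl group, with the chlorine opposite the point of attachment on the benzene ring. C2 bears the trifluoromethyl group, so three fluorine atoms stand on the carbon next to C2. C9 bears a single hydrogen, and N3 and N4 bear no group at all. In the product, C7 has four single bonds: to N3, to C2, to its hydrogen and to the para-chlorophenyl group. It is drawn as a stereocentre. The product ring places C2 beside C7, so the trifluoromethyl group and the para-chlorophenyl group stand on neighbouring ring atoms. C9 lies between C2 and N4, and its hydrogen stays on it. N3 and N4 are neighbours in the ring and are joined by a double bond.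

Counted from the complex of the two partners, the energies are electronic, at B3LYP-D3(BJ)/def2-SVP in the gas phase; how far a bond has come is measured by the share made of its change in Wiberg bond order from end to end of the path. This step's barrier is 13.1 kcal/mol and its reaction energy -47.6 kcal/mol. The saddle point has C7-C2 at 2.27 Å (bond order 0.27) and N4-C9 at 2.29 Å (bond order 0.27). There the two forming bonds have come 26% of their way on the mean; in its class, 233 steps computed alike, the median is 27% and eight of ten lie between 23% and 30%: this step lies inside that span. These steps split at their median reaction energy, -44.0 kcal/mol: the more downhill half has its saddle points at a median of 25%, the other half at 28%: in this class the bonds have come less far at the saddle points of the more downhill steps; this step is of the more downhill half. Three classes, computed alike and ordered by their median reaction energies, each with that median and, behind it, the median of how far the bonds have come at its saddle points: this step's own class, 233 steps: -44.0 kcal/mol, 27%; 657 steps of the kind a 1,3-dipolar cycloaddition of a diazo compound to an alkene: -23.3 kcal/mol, 34%; 49 steps of the kind a loss of carbon monoxide from a pyrrole-2,3-dione to an imidoylketene: +39.7 kcal/mol, 75%. On a next step of this step's class allow for 4 points to either side of the class's median: eight of ten or more of its steps lie within that; less far the more downhill that next step is. At the more reliable ωB97M-V/def2-TZVP the median reaction energy for the 1,3-dipolar cycloaddition of a diazo compound to an alkene would be about -31 kcal/mol in place of -23.3 kcal/mol. At ωB97M-V/def2-TZVP the median reaction energy for the loss of carbon monoxide from a pyrrole-2,3-dione to an imidoylketene would be about +31 kcal/mol in place of +39.7 kcal/mol.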